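What can be read off the drawing before anything is computed? In `C/[CH:8]=[CH:9]/[CH:4]=[CH2:3].O=C1C=CC(=O)[CH:1]=[C:7]1Br>>C[C@@H:8]1[CH:9]=[CH:4][CH2:3][C@@:7]2(Br)C(=O)C=CC(=O)[C@@H:1]12` the diene end C3 is a methylene end, while the other end, C8, carries the methyl group. On the dienophile, C7 carries the bromine and C1 a hydrogen. Two bonds must form, C3-C7 and C8-C1. The diene of the second member, `[CH2:3]=[CH:4]/[CH:9]=[CH:8]/C(F)(F)F`, has a trifluoromethyl group in place of that methyl group, on the same C8, and the dienophile `O=C1C=CC(=O)C(Br)=C1` stays as drawn. The one change therefore sits directly on an atom of a forming bond.

What should such a change do? The forecaster reasoned that the two carbonyl groups and the bromine would pull density from the reacting double bond. It reasoned that the diene would donate into the empty orbital of the dienophile. The methyl group was expected to raise the filled orbitals of the diene, to concentrate density at C8 (probably a mistake, since a methyl group there pushes π density towards C9 and the far end, C3) and to shrink the energy gap to be bridged. The trifluoromethyl group was expected to drain density from C8 and the whole diene and to widen that gap. The forecaster concluded that the methyl member would have the lower barrier and put a definite size on the difference.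

Read every energy as electronic energy at ωB97M-V/def2-TZVP on geometries from B3LYP-D3(BJ)/def2-SVP in the gas phase unless the sentence names something else, and every barrier as measured from the separated molecules. The members are compared by their exo transition states, and the endo ones are left out. On the order of the two barriers, the blind forecast that the methyl member would have the lower barrier holds: the barrier in electronic energy above the separated molecules at ωB97M-V/def2-TZVP//B3LYP-D3(BJ)/def2-SVP in the gas phase for the methyl member, 15.7 kcal/mol, is lower than that for the trifluoromethyl member, 21.5 kcal/mol. The blind forecast of 4.0 kcal/mol for the gap by which the methyl member would lie below the other, both barriers taken in electronic energy above the separated molecules at ωB97M-V/def2-TZVP//B3LYP-D3(BJ)/def2-SVP in the gas phase, came out 1.8 kcal/mol too small, which counts as a hit. Going from the methyl group to the trifluoromethyl group, the barrier in electronic energy above the separated molecules at ωB97M-V/def2-TZVP//B3LYP-D3(BJ)/def2-SVP in the gas phase of the trifluoromethyl member lies 5.8 kcal/mol above that of the methyl member.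

A barrier alone says nothing about the structure at the top of the path, so what has to be known next is the state of the bonds there. By bond order is meant the Wiberg bond order in the IAO basis, by charge the IAO charge, at B3LYP-D3(BJ)/def2-SVP. The transition state is early in both members.

The change stands on C8. The next bond to ask about is C8-C1. At the transition state of the methyl member, C3-C7 and C8-C1 are about equally far along. What charge does the changed atom carry? The charge on C8 at the transition state of the methyl member, -0.06 e, is more positive than that at the transition state of the trifluoromethyl member, -0.16 e. By these charges, the expectation that the methyl group would concentrate density at C8 and the trifluoromethyl group drain it from there does not hold. At the other end of that bond stand -0.20 e on C1 at the transition state of the methyl member and -0.18 e on C1 at the transition state of the trifluoromethyl member.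

Turning to C3-C7, the bond at the opposite end of the diene, the two members are about the same in the mean share of their change in bond order that the two forming bonds have made, the charge on C3, the charge on C7 and the synchronicity, all at the transition state.

Where does each step end? The methyl member comes to a reaction energy of -45.5 kcal/mol in electronic energy between the separate, relaxed molecules of the two sides at ωB97M-V/def2-TZVP//B3LYP-D3(BJ)/def2-SVP in the gas phase for the methyl member. The trifluoromethyl member comes to a reaction energy of -44.5 kcal/mol in electronic energy between the separate, relaxed molecules of the two sides at ωB97M-V/def2-TZVP//B3LYP-D3(BJ)/def2-SVP in the gas phase for the trifluoromethyl member.

One check remains for a sceptic: what does the method that supplied the geometries give? With that method, the barrier in electronic energy above the separated molecules at B3LYP-D3(BJ)/def2-SVP in the gas phase for the methyl member, 8.7 kcal/mol, is lower than that for the trifluoromethyl member, 14.2 kcal/mol.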